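We begin with what the forecaster could see: the two structures, the bonds that change, the level, the medium and what was asked. It could see no number of the calculation, and neither shall we until the reasoning has been laid out. Let us write the reaction on the board: `c1ccc([C:1]#[N+:2][CH2-:9])cc1.O=C1OC[CH:6]=[CH:3]1>>O=C1OC[C@H:6]2[CH2:9][N:2]=[C:1](c3ccccc3)[C@@H:3]12`. The step drawn here, read from left to right, is a 1,3-dipolar cycloaddition of a nitrile ylide to an alkene. Partner A is `[CH2-:9][N+:2]#[C:1]c1ccccc1`, which bears C1, N2 and C9, and partner B is `O=C1[CH:3]=[CH:6]CO1`, which bears C3 and C6.

Now let us read the drawing slowly. In partner A the phenyl group stands on C1, N2 carries the formal positive charge, and C9 is a methylene end with the formal negative charge. In partner B, C3 and C6 are the two alkene carbons. C3 is joined to the carbonyl carbon, and C6 is joined to the ring methylene that leads to the ring oxygen. Two bonds form, C1-C3 and C9-C6, and the product holds a new five-membered ring fused to the lactone ring.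

From here on we follow the forecaster. The forecaster judged the dipole to be electron rich and the alkene to be electron poor. It reasoned that the highest occupied orbital of the dipole would meet the lowest unoccupied orbital of the alkene. The forecaster concluded that such a pairing should be intrinsically easy. It expected the largest coefficient of that occupied orbital to sit on C1. The forecaster inferred that C1 would lead and that C1-C3 would be the shorter forming bond; it expected C9-C6 to trail at a longer distance. It also reasoned that C3 would be the less electrophilic alkene carbon and that this mismatch would push the barrier up a little. The forecaster argued that two carbon-carbon single bonds would form at the expense of two pi bonds, so the step should be strongly exothermic. A step like that, it reasoned, should pass through an early transition state with both forming bonds still long.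

Now we turn to the calculation, and one convention covers the energies on the board: what follows is electronic energy at ωB97M-V/def2-TZVP on geometries from B3LYP-D3(BJ)/def2-SVP in the gas phase, with each barrier counted from the separated molecules, wherever nothing else is named. The path runs in one stage, and the saddle point has a single imaginary frequency of 283i cm-1. On the frontier orbitals, the gap from the HOMO of partner A to the LUMO of partner B at B3LYP-D3(BJ)/def2-SVP, 3.9 eV, is smaller than the gap from the HOMO of partner B to the LUMO of partner A at B3LYP-D3(BJ)/def2-SVP, 6.0 eV.

How high is the pass? Starting from the pair already in contact, we write down a 5.9 kcal/mol barrier at ωB97M-V/def2-TZVP//B3LYP-D3(BJ)/def2-SVP in the gas phase, in electronic energy, above the complex of the two partners. Beside it goes the figure for the two molecules apart, a 0.5 kcal/mol barrier at ωB97M-V/def2-TZVP//B3LYP-D3(BJ)/def2-SVP in the gas phase, in electronic energy, above the separated molecules. The blind forecast of 12.0 kcal/mol for the barrier in electronic energy above the separated molecules at ωB97M-V/def2-TZVP//B3LYP-D3(BJ)/def2-SVP in the gas phase lies 11.5 kcal/mol over the calculated value. For the whole step, the calculation has a reaction energy of -75.3 kcal/mol at ωB97M-V/def2-TZVP//B3LYP-D3(BJ)/def2-SVP in the gas phase, in electronic energy, between the separate, relaxed molecules of the two sides.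

Now we look at the geometry of the saddle point. The optimised structure has C1-C3 measuring 2.47 Å at the transition state. The forecast of 2.25 Å for C1-C3 is 0.22 Å shorter than the calculated value. At the other end of partner A we find C9-C6 measuring 2.45 Å. The forecast of 2.50 Å for C9-C6 is 0.05 Å longer than the calculated value and counts as a hit.

Next we ask what the motion and the electrons are doing there. One note on terms comes with that question: the bond orders are of Wiberg's kind, in the IAO basis and the charges are IAO charges, at B3LYP-D3(BJ)/def2-SVP. C1-C3 makes up 22% of the stretching of the two forming bonds in the imaginary mode, and C9-C6 makes up 78% of the stretching of the two forming bonds in the imaginary mode. Partner A has given up 0.18 e of charge at the transition state, and partner B has taken up 0.18 e of charge at the transition state. Inside the partners we find a C3-C6 bond order of 1.59 at the transition state and a C9-N2 bond order of 1.42. Between them, the bond order of C1-C3 at the transition state, 0.19, is smaller than that of C9-C6, 0.26. C1-C3 stands at 18% of its change in bond order at the transition state, and C9-C6 stands at 24% of its change in bond order. The blind forecast that C1-C3 would lead does not hold: by bond order, C9-C6 is slightly ahead. The two forming bonds have made 21% of their change in bond order on average. The blind forecast that the transition state would be early holds: this is an early transition state.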